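At the reactant end of the path stands `COc1ccccc1S[C:2]([O:9][CH2:7][CH:3]=[CH2:5])=[S:4]`. An allyl group is bonded through its methylene carbon C7 to O9, and O9 is bonded to C2. C2 also carries S4 as a double bond, and a further sulfur atom links C2 to a benzene ring with a methoxy group ortho to that sulfur. Along the allyl chain, C7 is bonded to C3, and C3 is double-bonded to the terminal carbon C5, so C5 and S4 are two atoms that are not joined in this structure.

The reaction as drawn is `COc1ccccc1S[C:2]([O:9][CH2:7][CH:3]=[CH2:5])=[S:4]>>COc1ccccc1S[C:2](=[O:9])[S:4][CH2:5][CH:3]=[CH2:7]`. As drawn, from left to right, this step is a concerted [3,3] rearrangement of an O-allylic thiono compound to the S-allylic thiolo compound.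

In the product `[CH2:7]=[CH:3][CH2:5][S:4][C:2](=[O:9])Sc1ccccc1OC` the allyl group hangs on S4 through C5, the carbon at its other end, and C7 is the terminal alkene carbon. Read off the two sides, S4-C5 forms and O9-C7 breaks. C2-O9 rises to a double bond and S4-C2 drops to a single bond. In the allyl part, C7-C3 rises to a double bond and C3-C5 drops to a single bond. The benzene ring and the methoxy group keep their bonds in both drawings.

Following these atoms along the path calls for energies and bond orders. Unless something else is named, an energy here is an electronic energy at B3LYP-D3(BJ)/def2-SVP in the gas phase, and a barrier is counted from the minimum at the reactant end of the path. Charges are IAO charges and bond orders are Wiberg bond orders in the IAO basis.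

The pairs to look at are S4 with C5 and O9 with C7. 4% into the stretch of the path in which the bonds change, the electronic energy at B3LYP-D3(BJ)/def2-SVP in the gas phase stands at 15.3 kcal/mol above the minimum at the reactant end of the path; S4-C5 is 2.81 Å long (bond order 0.06), O9-C7 is 1.51 Å long (0.83).

Where does the transition state lie? The transition state comes at 35% of the stretch of the path in which the bonds change. At that saddle point the reacting atoms S4, C2, O9, C7, C3 and C5 form a ring of six atoms, in the shape of a boat. The pairs to read again are S4 with C5 and O9 with C7. 35% into the stretch of the path in which the bonds change, the electronic energy at B3LYP-D3(BJ)/def2-SVP in the gas phase stands at 24.7 kcal/mol above the minimum at the reactant end of the path; S4-C5 is 2.61 Å long (bond order 0.29), O9-C7 is 1.90 Å long (0.43).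

How high is this saddle point? The calculation gives a barrier of 24.7 kcal/mol in electronic energy above the minimum at the reactant end of the path at B3LYP-D3(BJ)/def2-SVP in the gas phase. Beside it stands a barrier of 30.0 kcal/mol in electronic energy above the minimum at the reactant end of the path at ωB97M-V/def2-TZVP//B3LYP-D3(BJ)/def2-SVP in the gas phase.

How far along are the bond changes at the transition state? Judged by how far the bond changes have come at the transition state, 41% on average (under 40% early, over 60% late), the transition state is central; the per cent of the stretch says where it lies on the way, which is another measure. The path runs in one stage.

At 35% of the stretch of the path in which the bonds change the path is not yet at its end: the energy there lies 38.7 kcal/mol above the minimum at the product end of the path. The step has a -14.0 kcal/mol reaction energy in electronic energy between the minima at the two ends of the path at B3LYP-D3(BJ)/def2-SVP in the gas phase.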